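What the forecaster had: the structures, which bonds change, the level, the medium and what was asked. What it lacked: every number of the calculation.

The step, as drawn: `O=[N+]([O-])c1ccc([C:5]#[N+:6][O-:4])cc1.O=C[C:2](Cl)=[CH2:1]>>O=C[C@@:2]1(Cl)[O:4][N:6]=[C:5](c2ccc([N+](=O)[O-])cc2)[CH2:1]1`.

As drawn, from left to right, this step is a 1,3-dipolar cycloaddition of a nitrile oxide to an alkene.

Partner A is `O=[N+]([O-])c1ccc([C:5]#[N+:6][O-:4])cc1`, which bears O4, C5 and N6, and partner B is `[CH2:1]=[C:2](Cl)C=O`, which bears C1 and C2.

Going through the structures slowly. In partner A the chain runs from the aryl ring through C5 to N6 and on to O4. C5 is triple-bonded to N6, with a formal plus on N6 and a formal minus on O4, and the ring carries a nitro group para to C5. Partner B is a three-carbon chain: C1 is the methylene end, double-bonded to C2, and C2 bears a chlorine and a formyl group. In the product, C2 keeps both of those groups and C5 keeps the aryl ring. Two bonds form, C5-C1 and O4-C2, and a five-membered ring closes through O4, N6, C5, C1 and C2. C1-C2 drops to a single bond, and C5 and N6 are drawn with a double bond between them.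

The forecaster mistook C5 for the nucleophilic end of the dipole, which in a nitrile oxide is the oxygen, and so reasoned that C5 would attack C1, and that this new bond would be the more advanced. It expected O4-C2 to lag and to stay rather long at the carbon bearing the chlorine and the formyl group. The forecaster reasoned that an electron-poor alkene should react readily with a nitrile oxide. It reasoned that the open terminal carbon should help the barrier too. It thought the loss of entropy and the electron-poor aryl ring would push the barrier up somewhat. It concluded that the transition state should lie early, with the bonds still short of their product values.

Now the carbon-carbon bond. The finished ring has C5-C1 measuring 1.51 Å at the product end of the path. The calculation has C5-C1 measuring 2.15 Å at the transition state. The forecast of 2.15 Å for C5-C1 proved exactly right, which counts as a hit.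

Over on the oxygen side, the finished ring has O4-C2 measuring 1.41 Å at the product end of the path. The optimised geometry shows O4-C2 measuring 2.49 Å at the transition state, and the forecast of 2.55 Å for O4-C2 proved 0.06 Å too long, which counts as a hit.

Bond orders next, with a definition for these notes: by bond order is meant the Wiberg bond order in the IAO basis, by charge the IAO charge, at B3LYP-D3(BJ)/def2-SVP. The two new bonds stand at C5-C1 with a bond order of 0.33 at the transition state and O4-C2 with a bond order of 0.14. C5-C1 has covered 33% of the way to its product bond order, and O4-C2 has covered 15% of the way to its product bond order. The bonds already present in the partners show C5-N6 with a bond order of 2.03, C1-C2 with a bond order of 1.57 and N6-O4 with a bond order of 1.46.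

Does charge move between the molecules? Partner A has given up 0.03 e of charge at the transition state, and partner B has taken up 0.03 e of charge at the transition state.

How far along is the structure as a whole? The two forming bonds have made 24% of their change in bond order on average at the transition state. The blind forecast that the transition state would be early holds: this is an early transition state.

On to energies. The level is ωB97M-V/def2-TZVP//B3LYP-D3(BJ)/def2-SVP in the gas phase, the energies are given in free energy (low modes after Grimme, 1 atm) and a barrier is counted from the complex of the two partners, unless something else is named. Across the whole step the computed result is a reaction energy that comes to -41.1 kcal/mol between the minima at the two ends of the path, in free energy (low modes after Grimme, 1 atm) at ωB97M-V/def2-TZVP//B3LYP-D3(BJ)/def2-SVP in the gas phase.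

And the frontier orbitals? The gap from the HOMO of partner A to the LUMO of partner B at B3LYP-D3(BJ)/def2-SVP, 4.8 eV, is larger than the gap from the HOMO of partner B to the LUMO of partner A at B3LYP-D3(BJ)/def2-SVP, 4.5 eV.

What does it take to bring the two molecules into their transition-state shapes? The electronic distortion energy of partner A at B3LYP-D3(BJ)/def2-SVP in the gas phase, 15.1 kcal/mol, is larger than that of partner B, 3.9 kcal/mol. What do the two shapes then give back to each other? Here the calculation has an electronic interaction energy of -14.0 kcal/mol between the two distorted partners at the transition state at B3LYP-D3(BJ)/def2-SVP in the gas phase. Now the balance. The 15.1 kcal/mol of electronic energy to distort partner A, the 3.9 kcal/mol of electronic energy to distort partner B and the electronic interaction energy of -14.0 kcal/mol between them add up to the barrier of 5.0 kcal/mol in electronic energy above the separated molecules at B3LYP-D3(BJ)/def2-SVP in the gas phase.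

The last number for this step is a 17.5 kcal/mol barrier above the complex of the two partners, in free energy (low modes after Grimme, 1 atm) at ωB97M-V/def2-TZVP//B3LYP-D3(BJ)/def2-SVP in the gas phase. The blind forecast of 16.5 kcal/mol for the barrier in free energy (low modes after Grimme, 1 atm) above the complex of the two partners at ωB97M-V/def2-TZVP//B3LYP-D3(BJ)/def2-SVP in the gas phase proved 1.0 kcal/mol too low, which counts as a hit.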